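`CC(=O)[C@@H:8]1[CH:4]=[CH:7][CH2:9][O:6][S@:3]1=O>>CC(=O)/[CH:8]=[CH:4]/[CH:7]=[CH2:9].O=[S:3]=[O:6]`

`COC[C@@H:8]1[CH:4]=[CH:7][CH2:9][O:6][S@:3]1=O>>COC/[CH:8]=[CH:4]/[CH:7]=[CH2:9].O=[S:3]=[O:6]`

As drawn, from left to right, either reaction is a retro-hetero-Diels-Alder loss of sulfur dioxide from a sultine to a diene.

The single change between the two structures sits on C8: the acetyl member carries an acetyl group there, the methoxymethyl member a methoxymethyl group. Each starting material is a six-membered sultine ring, read around as C8, C4, C7, C9, O6 and S3. S3 bears a second oxygen outside the ring, a double bond joins C4 and C7, and C9 is a ring methylene. In both reactions two ring bonds break, C8-S3 and C9-O6, and no bond forms between atoms that were not already joined. C4-C7 drops to a single bond, while C8-C4, C7-C9 and O6-S3 each rise to a double bond. C8 is one end of the breaking bond C8-S3, and the varied group stands directly on it. In the acetyl member, C8 is attached to a carbonyl carbon; in the methoxymethyl member, it is attached to a methylene carbon that leads on to the ether oxygen. The products are sulfur dioxide, holding S3, O6 and the second oxygen, and an open-chain diene with C9 as its terminal methylene and the varied group at its other end, on C8.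

No lower barrier is named where the two lie within 1.0 kcal/mol; all barriers here come from one level, B3LYP-D3(BJ)/def2-SVP, in the gas phase; either member's barrier starts from the reactant at its lowest located minimum; both kinds of energy are computed on one set of geometries, optimised at B3LYP-D3(BJ)/def2-SVP, with the harmonic frequencies from there; the free energies are for 298.15 K, each molecule taken as an ideal gas at 1 atm.

For the acetyl member the barrier in electronic energy is 15.0 kcal/mol, for the methoxymethyl member it is 20.7 kcal/mol; the acetyl member's is the lower by 5.7 kcal/mol.

In free energy one finds a barrier of 13.4 kcal/mol for the acetyl member and of 18.4 kcal/mol for the methoxymethyl member; between the two lies a gap of 5.0 kcal/mol, the acetyl member being the lower.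

The barriers move by -1.6 kcal/mol for the acetyl member and by -2.3 kcal/mol for the methoxymethyl member between electronic energy and free energy; the methoxymethyl member's barrier less the acetyl member's makes a gap of +5.7 kcal/mol before the change and of +5.0 kcal/mol after, a move of 0.7 kcal/mol.

Taking the counted pairs of the class together, 306 pairs of 266 reactions, the sizes of the moves have these medians: 1.9 kcal/mol for a barrier, 0.3 kcal/mol for a gap; for eight of ten gaps the move is 0.6 kcal/mol or less; taken over the 158 pairs whose gap is called in electronic energy: the same order in free energy in 148, the other order in none, too close to call in 10; this pair is among those counted.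

Where a further pair of the class comes in, the gap in free energy is usually found within 0.6 kcal/mol of the gap in electronic energy; the barriers themselves move at least twice as far: 1.9 kcal/mol in the median against 0.3 kcal/mol; these numbers are on the change of the kind of energy alone, not on how true the harmonic treatment is.

Worked on this pair: a move of 0.7 kcal/mol, beyond the allowance of 0.6 kcal/mol; the pair's order holds: the acetyl member has the lower barrier in electronic energy and in free energy.

How often such an estimate holds was counted on some computed cases of the class; for further cases it may hold less often.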